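Two bonds to make and one to break in `CC(C)(c1ccc(F)cc1)[C:9]#[CH:8].Cl[B:1](Cl)[Cl:5]>>CC(C)(c1ccc(F)cc1)/[C:9](=[CH:8]/[Cl:5])[B:1](Cl)Cl`: C9-B1 forms, C8-Cl5 forms, B1-Cl5 breaks. As drawn, from left to right, this step is a haloboration of an alkyne, boron and the halogen adding to one side over four centres. Partner A is `[CH:8]#[C:9]C(C)(C)c1ccc(F)cc1`, which bears C8 and C9, and partner B is `Cl[B:1](Cl)[Cl:5]`, which bears B1 and Cl5.

I start with the carbons. C9 is the inner carbon of the triple bond. It carries a quaternary carbon with two methyl groups and a phenyl ring, and the ring has fluorine para to that carbon. C8 is the terminal carbon and carries one hydrogen. B1 holds three chlorines, and Cl5 is one of them. On the right, C8 carries hydrogen and Cl5, and C9 carries B1. Boron keeps two chlorines. C9-C8 is drawn triple on the left and double on the right.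

So I have my questions. Do these bonds change in one stage or in two? Which bond moves first? Which partner gives electrons? I fix my terms before I go on: by bond order is meant the Wiberg bond order in the IAO basis, by charge the IAO charge, at B3LYP-D3(BJ)/def2-SVP. Along the path the bonds change in one stage.

Now I go to the saddle point. The optimised structure has 1.72 Å for C9-B1 and 2.46 Å for C8-Cl5 and 1.93 Å for B1-Cl5 at the transition state. Against those I set B1-Cl5 at 1.75 Å at the reactant end of the path, then C9-B1 at 1.57 Å at the product end of the path and C8-Cl5 at 1.75 Å.

How far has each bond come? C9-B1 has made 66% of its change in bond order at the transition state. C8-Cl5 has made 22% of its change in bond order, and B1-Cl5 has made 33% of its change in bond order. As for the sequence, along the path C9-B1 changes before C8-Cl5, and along the path B1-Cl5 lags behind C9-B1. I also note that along the path C8-Cl5 and B1-Cl5 change together. Where does this point lie between the two ends? The three forming and breaking bonds have made 41% of their change in bond order on average at the transition state, and the transition state is central.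

Next, the electrons. Partner A has given up 0.33 e of charge at the transition state, and partner B has taken up 0.33 e of charge at the transition state. On the terminal carbon I set -0.25 e on C8 at the reactant end of the path beside 0.00 e on C8 at the transition state.

Now I turn to the energy. Energies are given in electronic energy at ωB97M-V/def2-TZVP//B3LYP-D3(BJ)/def2-SVP in the gas phase and a barrier is counted from the separated molecules, unless something else is named. How high is the climb? The calculation puts it at an 18.9 kcal/mol barrier at ωB97M-V/def2-TZVP//B3LYP-D3(BJ)/def2-SVP in the gas phase, in electronic energy, above the separated molecules.

What does it cost to bend each partner into shape? The electronic distortion energy of partner A at B3LYP-D3(BJ)/def2-SVP in the gas phase, 18.6 kcal/mol, is smaller than that of partner B, 30.4 kcal/mol. Once they are bent, the pair has an electronic interaction energy of -35.0 kcal/mol between the two distorted partners at the transition state at B3LYP-D3(BJ)/def2-SVP in the gas phase.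

Where does the step end? I land on a -15.5 kcal/mol reaction energy at ωB97M-V/def2-TZVP//B3LYP-D3(BJ)/def2-SVP in the gas phase, in electronic energy, between the separate, relaxed molecules of the two sides.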